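`CCC(=O)[C:6]1=[CH:1][O:4][C:5]1(C)C>>CCC(=O)[C:6]([CH:1]=[O:4])=[C:5](C)C`

`C[C:5]1(C)[O:4][CH:1]=[C:6]1c1ccc(C(F)(F)F)cc1>>C[C:5](C)=[C:6](c1ccc(C(F)(F)F)cc1)[CH:1]=[O:4]`

The two reactions shown share their class: either one, taken from left to right as drawn, is a four-electron ring opening of a 2H-oxete.

The single change between the two structures is the group on C6: a propanoyl group in the propanoyl member, a 4-(trifluoromethyl)phenyl group in the 4-(trifluoromethyl)phenyl member. Left-hand side, both members: a four-membered ring with one oxygen in it. Its atoms run O4, C1, C6, C5 and back to O4, with the double bond between C1 and C6; C1 carries a hydrogen, C5 two methyl groups. Right-hand side, both members: the ring is open, and what stands there is an open-chain aldehyde with an alkene at C6. O4-C5 breaks, and no new link between atoms appears. O4-C1 rises to a double bond. C6-C5 rises to a double bond. C1-C6 drops to a single bond. The varied group sits directly on C6 on both sides, so on an atom whose bonds change: on the left on a ring carbon, on the right on the alkene carbon that also bears the aldehyde carbon C1. In the propanoyl member, the atom bonded to C6 is the carbonyl carbon of the propanoyl group. In the 4-(trifluoromethyl)phenyl member, that atom is a carbon of the benzene ring, and the trifluoromethyl group stands para to it.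

Both reaction energies are defined alike: the difference between the reactant and the product, each at its lowest located minimum, with the left-hand side subtracted; lower means further towards the negative; at 1.0 kcal/mol or less apart, two reaction energies are too close to call; at neither level is a structure relaxed again: reactants and products stand as optimised at B3LYP-D3(BJ)/def2-SVP; gas phase and electronic energy are common to the four reaction energies.

The propanoyl member's reaction energy at B3LYP/def2-SVP amounts to -15.0 kcal/mol, the 4-(trifluoromethyl)phenyl member's to -17.3 kcal/mol; the 4-(trifluoromethyl)phenyl member's reaction energy is the lower of the two, by 2.3 kcal/mol.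

At B3LYP-D3(BJ)/def2-SVP the reaction energy of the propanoyl member is -16.0 kcal/mol and that of the 4-(trifluoromethyl)phenyl member -18.4 kcal/mol: the 4-(trifluoromethyl)phenyl member is lower in reaction energy by 2.4 kcal/mol.

On paper, the 4-(trifluoromethyl)phenyl member's reaction forwards and the propanoyl member's backwards add up to an exchange, whose energy is the 4-(trifluoromethyl)phenyl member's reaction energy less the propanoyl member's.

The shifts from B3LYP/def2-SVP to B3LYP-D3(BJ)/def2-SVP are -1.0 kcal/mol (the propanoyl member) and -1.1 kcal/mol (the 4-(trifluoromethyl)phenyl member); that takes the difference from -2.3 kcal/mol to -2.4 kcal/mol: a change of 0.1 kcal/mol.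

In this class, where 367 pairs of 263 reactions are counted, signs aside, the median is 0.6 kcal/mol for a reaction energy's shift and 0.3 kcal/mol for a difference's change, and 0.6 kcal/mol bounds the change in eight pairs out of ten; a lower member is named at B3LYP/def2-SVP in 309 pairs; at B3LYP-D3(BJ)/def2-SVP that member stays lower in 296, gives way in none, and the call is too close in 13; the pairs counted for the class include this pair.

If a further pair from the class is to be judged, estimate the difference at B3LYP-D3(BJ)/def2-SVP by the one at B3LYP/def2-SVP; eight times out of ten the two lie within 0.6 kcal/mol; the lower member stays the lower in 296 of 309 pairs that can be ranked; single reaction energies are shifted at least twice as much, 0.6 kcal/mol against 0.3 kcal/mol in the median; the counts compare one setting with the other and give no verdict on either level.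

Held against that rule, this pair's difference changes by 0.1 kcal/mol, within the rule's 0.6 kcal/mol; and the 4-(trifluoromethyl)phenyl member keeps the lower reaction energy from B3LYP/def2-SVP to B3LYP-D3(BJ)/def2-SVP.

How often such an estimate holds was counted on some computed cases of the class; for further cases it may hold less often.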